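I look at what is drawn. The first molecule is `O=S(=O)(c1ccccc1)[CH:8]=[N+:9]=[N-:5]`. C8 carries one hydrogen and the phenylsulfonyl group. C8 is double-bonded to N9, and N9 to the terminal N5. The second molecule is `C/[CH:2]=[CH:7]\C=O`. C2 carries the methyl group. C7 carries the formyl group. The double bond between them is drawn cis.

Now the fork. The carbon end and the nitrogen end of the diazo compound must both bond to the alkene. I count two ways of pairing them. Paths 1 and 2 pair C8 with C2 and N5 with C7. Path 1 as a whole reads `O=S(=O)(c1ccccc1)[CH:8]=[N+:9]=[N-:5].C/[CH:2]=[CH:7]\C=O>>C[C@@H:2]1[C@H:8](S(=O)(=O)c2ccccc2)[N:9]=[N:5][C@@H:7]1C=O`. Its product is `C[C@@H:2]1[C@H:8](S(=O)(=O)c2ccccc2)[N:9]=[N:5][C@@H:7]1C=O`, and path 2 gives `C[C@@H:2]1[C@H:7](C=O)[N:5]=[N:9][C@H:8]1S(=O)(=O)c1ccccc1`. Paths 3 and 4 pair C8 with C7 and N5 with C2. They give `C[C@@H:2]1[N:5]=[N:9][C@@H:8](S(=O)(=O)c2ccccc2)[C@@H:7]1C=O` and `C[C@H:2]1[N:5]=[N:9][C@@H:8](S(=O)(=O)c2ccccc2)[C@H:7]1C=O`. In every path two new bonds form. A ring closes from C2, C7, C8, N9 and N5, five atoms in all. C8-N9 drops to a single bond. C2-C7 drops to a single bond as well. Inside each pair the connectivity is the same. The drawn stereocentres tell the two members apart.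

What would one predict from this alone? The forecaster reasoned that C8 would be the electron-rich end of the diazo unit and N5 the electron-poor end. The forecaster thought that the formyl group would drain electron density from C2, and that C8 would pair with C2 and N5 with C7. The forecaster argued that paths 3 and 4 would run against the polarization of both partners. The forecaster expected that paths 1 and 2 would lie below paths 3 and 4. Stereochemistry should then decide within each pair. The forecaster reasoned that path 2 would place the sulfonyl group trans to the methyl and formyl groups, and that path 1 would place it cis to both. The forecaster reasoned that path 3 would have the trans arrangement, and that path 4 would have the cis one. The forecaster expected that path 2 would lie below path 1 and path 3 below path 4. The forecaster judged that regiochemistry would outweigh the facial effect.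

What follows is electronic energy at ωB97M-V/def2-TZVP on geometries from B3LYP-D3(BJ)/def2-SVP in the gas phase wherever nothing else is named, with each barrier counted from the separated molecules. On the barriers: the blind forecast that the barriers would rise in the order path 2, path 1, path 3 and path 4 does not hold: in rising order of the barrier in electronic energy above the separated molecules at ωB97M-V/def2-TZVP//B3LYP-D3(BJ)/def2-SVP in the gas phase: path 2, 11.9 kcal/mol; path 3, 14.2 kcal/mol; path 1, 16.0 kcal/mol, and path 4, 16.5 kcal/mol, about the same.

I go to the saddle points next. In all four the formyl group is s-cis to the reacting C2-C7 double bond, with the reacting atoms in a ring of five atoms. By bond order is meant the Wiberg bond order in the IAO basis, by charge the IAO charge, at B3LYP-D3(BJ)/def2-SVP. I take the first pairing and read 2.16 Å for C8-C2 and 2.38 Å for N5-C7 at the transition state of path 1. At the transition state of path 1, N5-C7 is less advanced than C8-C2. Its partner in connectivity shows 2.14 Å for C8-C2 and 2.39 Å for N5-C7 at the transition state of path 2. I turn to the other pairing and read 2.29 Å for C8-C7 and 2.11 Å for N5-C2 at the transition state of path 3. Its partner shows 2.30 Å for C8-C7 and 2.13 Å for N5-C2 at the transition state of path 4. The transition state is early in all four paths.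

Time to commit. Path 2 is favoured over path 3, of the paths computed. In numbers, the barrier in electronic energy above the separated molecules at ωB97M-V/def2-TZVP//B3LYP-D3(BJ)/def2-SVP in the gas phase of path 2 lies 2.3 kcal/mol below that of path 3. Across all four I note a range of 4.6 kcal/mol between the lowest and the highest value of the barrier in electronic energy above the separated molecules at ωB97M-V/def2-TZVP//B3LYP-D3(BJ)/def2-SVP in the gas phase in the series.

I want the charges on the two alkene carbons of that pair. One saddle point carries -0.23 e on C7 at the transition state of path 2 and -0.07 e on C2. The other carries -0.20 e on C7 at the transition state of path 3 and -0.08 e on C2.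

I also check the barriers from the functional behind the geometries. I read a 5.7 kcal/mol barrier in electronic energy above the separated molecules at B3LYP-D3(BJ)/def2-SVP in the gas phase on path 2. Next to it stands an 8.1 kcal/mol barrier in electronic energy above the separated molecules at B3LYP-D3(BJ)/def2-SVP in the gas phase on path 3.

Now the products. In rising order of the reaction energy in electronic energy between the separate, relaxed molecules of the two sides at ωB97M-V/def2-TZVP//B3LYP-D3(BJ)/def2-SVP in the gas phase: path 3, -39.3 kcal/mol; path 2, -37.0 kcal/mol, and path 4, -36.4 kcal/mol, about the same; path 1, -34.7 kcal/mol. Does the reaction energy go along with the barrier here?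

Among the four paths, in three of the four pairs that differ in both, the lower barrier in electronic energy above the separated molecules at ωB97M-V/def2-TZVP//B3LYP-D3(BJ)/def2-SVP in the gas phase goes with the lower reaction energy between the separate, relaxed molecules of the two sides, in the other one with the higher; in one further pair the barrier differs though the reaction energy does not.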